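Student: In `C=[C:1](O)[C:2](N)(O)[C-:7]=[NH2+:3]>>C=[C:1](O)/[C:7]([NH2:3])=[C:2](\N)O`, C7-C1 has to be made and C2-C1 has to be broken: what does this step do to the molecule?

Tutor: The bonds that change in this step: a carbon-carbon bond forms, a carbon-carbon bond breaks, a carbon-carbon single bond becomes a double bond and a carbon-nitrogen double bond becomes a single bond; the members of its class, steps that start from one molecule, drawn from a public data set and recomputed here, share this pattern. Membership goes by the changing bonds and by which of them share an atom, not by what else the molecule bears; the largest member has 9 non-hydrogen atoms.

The reactant is an open-chain molecule. C1 carries a hydroxyl group and, through a carbon-carbon double bond, a methylene end. C1 is joined to C2, a saturated carbon that bears an amino group and a hydroxyl group. C2 is joined in turn to C7, which bears a formal negative charge and carries no hydrogen. C7 is double-bonded to N3, and N3 bears two hydrogens and a formal positive charge, and the molecule as a whole is neutral.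

In the step, C1 leaves C2 and attaches to the neighbouring carbon C7. C7-N3 drops to a single bond, and C2-C7 rises to a double bond. At the saddle point three of the four labelled atoms form a ring, and the other labelled atom lies outside it. In the product C7 bears C1, C2 and the amino nitrogen N3, C2 bears its amino and hydroxyl groups along with the new double bond, and both formal charges are gone.

Both barriers count from the minimum at the reactant end of the path, at B3LYP-D3(BJ)/def2-SVP in the gas phase, with geometries and harmonic frequencies of that level; in this class one molecule passes through the saddle point. The energy that vibrations keep at absolute zero, the zero-point energy, differs between starting point and saddle point: that difference is added to the electronic barrier. For this step the calculation gives 26.3 kcal/mol in electronic energy and 24.1 kcal/mol with zero-point energy: its correction is -2.2 kcal/mol. -1.7 kcal/mol is the median correction over 114 of the class's steps, and -2.2 kcal/mol to -1.3 kcal/mol holds four in five of them; the step told here lies at the lower end of that range. An estimate for a further step of the class: its electronic barrier with 1.7 kcal/mol taken off, give or take 0.5 kcal/mol; at least four counted steps in five bear that out. The rule's answer for this step is 24.6 kcal/mol, the calculated barrier 24.1 kcal/mol; they part by 0.5 kcal/mol: inside the margin.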